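In `O=C1CC[N+:8](=[CH2:2])[N-:6]1.CC(C)OC[C:3]#[CH:1]>>CC(C)OC[C:3]1=[CH:1][CH2:2][N:8]2CCC(=O)[N:6]21`, the groups at the reacting atoms can be read from the drawing: C2 is a methylene end on N8, which carries the formal positive charge, and N6, which carries the formal negative charge, is bonded to the carbonyl carbon of the ring. As drawn, from left to right, this step is a 1,3-dipolar cycloaddition of an azomethine imine to an alkyne. The azomethine imine is built on a five-membered ring that holds both nitrogens, the carbonyl group and two methylene groups. The alkyne is an ether with a terminal triple bond: C1 bears one hydrogen, and C3 bears a methylene group that is joined through oxygen to an isopropyl group. The product is a bicyclic molecule, without formal charges, in which two five-membered rings share a nitrogen-nitrogen bond. Two bonds are new on the product side: C2-C1 forms between the methylene end and the terminal alkyne carbon, and N6-C3 forms between the negatively charged nitrogen and the alkyne carbon that bears the ether side chain. No bond between the labelled atoms is gone. C2-N8 drops to a single bond, and C1-C3 drops to a double bond. The two levels differ in how the energy is computed, not in the structures: the geometries are those of B3LYP-D3(BJ)/def2-SVP; by reaction energy is meant the difference between the separate, relaxed molecules of the two sides; all energies are electronic energies in the gas phase. This step's reaction energy reads -64.0 kcal/mol at B3LYP-D3(BJ)/def2-SVP and -53.7 kcal/mol at B3LYP-D3(BJ)/def2-TZVP; the shift is +10.3 kcal/mol. In this class, with 448 steps counted, the same change of level shifts the reaction energy by +9.2 kcal/mol in the median, by +8.2 kcal/mol to +10.2 kcal/mol in eight of ten; this step, one of those counted, lies over that span. As to a further step of the class, the class's rule gives that step's reaction energy at B3LYP-D3(BJ)/def2-TZVP as the one at B3LYP-D3(BJ)/def2-SVP plus 9.2 kcal/mol; 1.0 kcal/mol is the margin, that span's farthest reach from its median; the margin tells how well the one level can stand in for the other in this class, not how accurate either is. Applied to this step, the rule turns -64.0 kcal/mol into -54.8 kcal/mol (plus 9.2 kcal/mol); the value computed at B3LYP-D3(BJ)/def2-TZVP is -53.7 kcal/mol; the difference, 1.1 kcal/mol, is outside the margin; if the 9.2 kcal/mol is left out, the gap comes to 10.3 kcal/mol.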